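The chloro member: `Cl[C:3]#[N+:1][O-:4].CC(C)C(=O)[CH:5]=[CH2:7]>>CC(C)C(=O)[C@@H:5]1[O:4][N:1]=[C:3](Cl)[CH2:7]1`. The hydrogen member: `[CH:3]#[N+:1][O-:4].CC(C)C(=O)[CH:5]=[CH2:7]>>CC(C)C(=O)[C@H:5]1[O:4][N:1]=[CH:3][CH2:7]1`.

Each of the two reactions drawn here, read from left to right, is a 1,3-dipolar cycloaddition of a nitrile oxide to an alkene.

What stays the same in both: the alkene partner, an enone whose carbonyl carbon carries an isopropyl group on one side and a vinyl group on the other. In that vinyl group, C5 is the carbon bonded to the carbonyl and C7 is the terminal methylene end. The other partner in both is a nitrile oxide, the chain C3, N1, O4, with a formal plus on N1, a formal minus on O4, and C3-N1 drawn as a triple bond.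

Two bonds form, the same two in the chloro member and the hydrogen member: C3-C7 and O4-C5. Neither reaction has a bond drawn as breaking outright. C7-C5 drops to a single bond, and C3-N1 ends up double. The formal charges on N1 and O4 are gone in the products.

The one group that differs sits on C3: a chlorine atom in the chloro member, a hydrogen atom in the hydrogen member. C3 is one end of the new bond C3-C7, so the changed group stands directly on an atom that gains a bond.

Each product is an isoxazoline, a ring of five atoms running O4, N1, C3, C7, C5, with N1 double-bonded to C3. C3 keeps its chlorine or hydrogen, C7 is the ring methylene, and C5 carries the isopropyl ketone side chain, its carbonyl untouched.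

Electronic energy and the gas phase apply to every barrier here; both members' barriers are counted from the separated molecules; one set of geometries, from B3LYP-D3(BJ)/def2-SVP, serves both levels; which barrier is the lower is said only for gaps over 1.0 kcal/mol.

The barriers at M06-2X/def2-TZVP are 7.5 kcal/mol for the chloro member and 11.7 kcal/mol for the hydrogen member: the two lie 4.2 kcal/mol apart, and the chloro member has the lower barrier.

At ωB97M-V/def2-TZVP the barrier is 4.8 kcal/mol for the chloro member and 9.9 kcal/mol for the hydrogen member, a gap of 5.1 kcal/mol with the chloro member as the lower.

The change from M06-2X/def2-TZVP to ωB97M-V/def2-TZVP moves the chloro member's barrier by -2.7 kcal/mol and the hydrogen member's by -1.8 kcal/mol; the gap between the two, counted as the hydrogen member's barrier less the chloro member's, changes from +4.2 kcal/mol to +5.1 kcal/mol, by 0.9 kcal/mol.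

With 865 pairs of 961 reactions of this class counted, the sizes of the moves have these medians: 3.1 kcal/mol for a barrier, 0.2 kcal/mol for a gap; for eight of ten gaps the move is 0.6 kcal/mol or less; among the 479 pairs with a called gap at M06-2X/def2-TZVP the order is the same at ωB97M-V/def2-TZVP for 462, the other way round for none and too close to call for 17; this pair is among those counted.

When a further pair of the class is taken up, take the gap at M06-2X/def2-TZVP as the estimate of the gap at ωB97M-V/def2-TZVP, usually to within 0.6 kcal/mol; a barrier by itself moves by 3.1 kcal/mol in the median, at least twice as far as a gap (0.2 kcal/mol); the 0.6 kcal/mol comes from the spread of the gaps' moves and says nothing of the error of either level.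

This pair's own move of the gap, 0.9 kcal/mol, lies beyond the 0.6 kcal/mol that covers eight cases of ten; and the order stands: the lower barrier is the chloro member's at M06-2X/def2-TZVP and at ωB97M-V/def2-TZVP.

How often such an estimate holds was counted on some computed cases of the class; for further cases it may hold less often.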